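`C1[C@H:5](COC)[N:2]([C:1](=[O:3])[C:4]2[C@H](c3cc(c(Cl)cc3)Cl)n3nccc3NC=2C)[CH2:6]C1`
`c1ccccc1CC[C:9](=[O:8])[N:10]1[CH2:7][C@H](CCc2ccccc2)N(Cc2cc(C(F)(F)F)ccc2)C([CH2:11]1)=O`

The part that moves is the amide link, C1-N2 in `C1[C@H:5](COC)[N:2]([C:1](=[O:3])[C:4]2[C@H](c3cc(c(Cl)cc3)Cl)n3nccc3NC=2C)[CH2:6]C1`, case A, and C9-N10 in `c1ccccc1CC[C:9](=[O:8])[N:10]1[CH2:7][C@H](CCc2ccccc2)N(Cc2cc(C(F)(F)F)ccc2)C([CH2:11]1)=O`, case B. The step, each time, is a rotation about the bond from carbon to nitrogen of a tertiary amide. You asked what that turn costs each molecule, and the answer here comes from calculation. The energies and geometries were produced by OrbMol v2 (a neural network potential). Start with what the drawings share at the link: each carbonyl carbon holds its oxygen and one carbon group, and each nitrogen sits inside a ring, flanked by two ring carbons. Those flanking carbons are the atoms to watch. OrbMol v2 was trained to match ωB97M-V/def2-TZVPD. The surroundings of the link differ. In case A the ring is five-membered; C5 carries a methoxymethyl group, C6 is a methylene, and C1 is bonded to C4, an alkene carbon of a six-membered ring, whose other neighbour in that ring carries a dichlorophenyl group. In case B the ring is six-membered and holds a second amide; C7 and C11 are both methylenes, C7 bonded to a ring carbon with a phenylethyl chain and C11 bonded to the ring carbonyl, while C9 carries an open phenylethyl chain. Now follow the five-membered ring through its turn. C6 and C5 of case A trade places: C6 is on the side of O3 in the first minimum, C5 in the second minimum. C1-N2 of case A goes from 1.36 Å in the first minimum to 1.43 Å in the transition structure and to 1.35 Å in the second minimum. C1-C4 of case A turns as well on the way. Turn next to the six-membered ring. The side of O8 of case B is held by C11 in the first minimum and by C7 in the second minimum. C9-N10 of case B goes from 1.37 Å in the first minimum to 1.44 Å in the transition state and to 1.37 Å in the second minimum. The zero is the first minimum, in gas-phase electronic energy. The first turn crosses a saddle point 11.7 kcal/mol above the start for case A, while the other turn makes a climb of 18.3 kcal/mol to the saddle point for case B. A single starting conformer stands behind each barrier. End minus start of case A is 0.3 kcal/mol, too little to call one the lower. The second minimum of case B sits 1.8 kcal/mol above the first. Case A passes over a barrier 6.6 kcal/mol lower than that of case B. Keep both drawings in view when you read that gap. These molecules differ in more than the groups next to the axis. Away from the link, case A has a pyrazole ring fused to its six-membered ring, and case B has a trifluoromethylbenzyl group on its ring amide nitrogen. Each molecule has a single located transition state here, and others may exist.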